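Start with what is drawn in `C/[C:2]([N:5]=[C:6]=N)=[C:7](/C)O`. C2 and C7 are joined by a double bond; each carries a methyl group, and C7 also bears a hydroxyl group. C2 is bonded to N5, and N5 is double-bonded to C6, which is double-bonded in turn to a terminal nitrogen with one hydrogen on it. So C7, C2, N5 and C6 make a chain of four atoms, and the two ends of that chain are not bonded to each other.

In the product `[H]/N=[C:6]1/[N:5]=[C:2](C)[C:7]1(C)O` they are. C7-C6 forms. C7-C2 drops to a single bond. C2-N5 rises to a double bond. N5-C6 drops to a single bond. The terminal nitrogen keeps its double bond to C6 and its hydrogen, and C7 now holds four substituents: the methyl group, the hydroxyl group, C2 and C6. At the saddle point the reacting atoms form a ring of four atoms.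

The saddle point and the minima on both sides of it were optimised at B3LYP-D3(BJ)/def2-SVP in the gas phase; the other levels are single points on those geometries. As a chemist who wants to use such a result, I have three plain questions. How high is the climb from the open chain to the saddle point? What does each of the other levels give for the same climb? How does the energy of the product compare with that of the starting material at each level?

A word on bookkeeping comes before any value: energies are given in electronic energy at B3LYP-D3(BJ)/def2-SVP in the gas phase, unless something else is named, and a barrier is counted from the minimum at the reactant end of the path.

For the climb, the calculation gives the following: the barrier in electronic energy above the minimum at the reactant end of the path in the gas phase, always with the saddle point and the minima on both sides as optimised at B3LYP-D3(BJ)/def2-SVP, comes to 39.5 kcal/mol at B3LYP-D3(BJ)/def2-SVP, 39.8 kcal/mol at B3LYP/def2-SVP and 39.0 kcal/mol at M06-2X/def2-TZVP.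

Next the reaction energies, taken in the same order of levels. At the geometry's own level the calculation gives a reaction energy in electronic energy between the minima at the two ends of the path at B3LYP-D3(BJ)/def2-SVP in the gas phase that comes to 15.6 kcal/mol. The single point with the dispersion term left off gives a reaction energy in electronic energy between the minima at the two ends of the path at B3LYP/def2-SVP//B3LYP-D3(BJ)/def2-SVP in the gas phase that comes to 15.6 kcal/mol. The third level gives a reaction energy in electronic energy between the minima at the two ends of the path at M06-2X/def2-TZVP//B3LYP-D3(BJ)/def2-SVP in the gas phase that comes to 11.2 kcal/mol.

Now the shifts in the barrier against the geometry's own level. By the calculation, in electronic energy in the gas phase, the change from B3LYP-D3(BJ)/def2-SVP to B3LYP/def2-SVP//B3LYP-D3(BJ)/def2-SVP moves the barrier, counted from the minimum at the reactant end of the path, by 0.3 kcal/mol, which counts as about the same. For the remaining level, in electronic energy in the gas phase, the change from B3LYP-D3(BJ)/def2-SVP to M06-2X/def2-TZVP//B3LYP-D3(BJ)/def2-SVP moves the barrier, counted from the minimum at the reactant end of the path, by 0.5 kcal/mol, which counts as about the same.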